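The path begins at its reactant end, before any bond has started to change, with two molecules: `O=c1o[cH:2][cH:6][cH:4][cH:5]1` and `CN(C)C(=O)[C:7](C)=[CH2:3]`. The step as drawn runs `O=c1o[cH:2][cH:6][cH:4][cH:5]1.CN(C)C(=O)[C:7](C)=[CH2:3]>>CN(C)C(=O)[C@:7]1(C)[C@H:2]2OC(=O)[C@H:5]([CH:4]=[CH:6]2)[CH2:3]1`. The step drawn here, read from left to right, is a Diels-Alder reaction of a 2-pyrone with an alkene.

What is the first molecule? It is a six-membered ring of five carbons and one oxygen, a cyclic ester. The ring oxygen links C2 to an unlabelled carbonyl carbon, and that carbonyl carbon is bonded to C5. The other way round the ring, C2 is bonded to C6, C6 to C4, and C4 to C5. Each of these four labelled carbons carries one hydrogen. Written with localised bonds, the ring has the double bonds C6-C2 and C5-C4, joined by the single bond C4-C6.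

What is the second molecule? Its reacting part is the carbon-carbon double bond C3-C7. C3 is a methylene end, with two hydrogens and no other group. C7 carries no hydrogen: it bears a methyl group and a dimethylamide group, the latter attached through its carbonyl carbon.

Which atoms meet? Two bonds form, C5-C3 and C2-C7. The drawing shows no bond breaking, and the cyclic ester keeps all its ring atoms.

What becomes of the double bonds? C3-C7 drops to a single bond. C5-C4 drops to a single bond, and C6-C2 drops to a single bond as well. C4-C6 rises to a double bond.

What stands at the two ends of each new bond? C2 bears the ring oxygen and a hydrogen, and it meets C7 with its methyl and dimethylamide groups. C5 bears the ester carbonyl carbon and a hydrogen, and it meets the methylene end C3.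

What does the product look like? In `CN(C)C(=O)[C@@:7]1(C)[CH2:3][C@H:5]2[CH:4]=[CH:6][C@@H:2]1OC2=O` the atoms C2, C6, C4, C5, C3 and C7 make up a six-membered ring of carbons. The ring oxygen and the ester carbonyl carbon bridge C2 and C5 across it. C4-C6 is the one carbon-carbon double bond in the product.

What shape does the alkene partner have on the way? The shape at the saddle point is s-trans: the non-reacting carbonyl group on C7 has its oxygen on the side of its bond to C7 away from the double bond C3-C7.

Counted from the complex of the two partners, the energies are electronic, at B3LYP-D3(BJ)/def2-SVP in the gas phase; how far a bond has come is measured by the share made of its change in Wiberg bond order from end to end of the path. The barrier comes to 27.0 kcal/mol, the reaction energy to -14.5 kcal/mol. The saddle point in numbers: C5-C3 2.21 Å (bond order 0.39) and C2-C7 2.20 Å (bond order 0.37).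

40%: so far, on the mean, the two forming bonds have come at the saddle point; over 181 steps of the class, computed alike, the median is 40%, and the middle eight tenths run from 37% to 43%: this step lies inside that span. Of these steps the half with a reaction energy of -14.4 kcal/mol or under has its saddle points at a median of 40%, the other half at 41%: within a point of each other: in this class the two halves do not part; this step is of the more downhill half. Three classes, computed alike and ordered by their median reaction energies, each with that median and, behind it, the median of how far the bonds have come at its saddle points: 126 steps of the kind a 1,3-dipolar cycloaddition of an azomethine imine to an alkene: -37.4 kcal/mol, 31%; this step's own class, 181 steps: -14.4 kcal/mol, 40%; 133 steps of the kind an uncatalysed transfer of two hydrogens from an alcohol to a carbonyl group: +6.0 kcal/mol, 51%. On a next step of this step's class allow for 3 points to either side of the class's median: eight of ten or more of its steps lie within that. This step's reaction energy is better taken from ωB97M-V/def2-TZVP, which on the same geometries gives -22.0 kcal/mol. At ωB97M-V/def2-TZVP the median reaction energy for this step's class would be about -21 kcal/mol in place of -14.4 kcal/mol.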